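Read off the drawing, `C=C(N)[N+:3](N)([O-:7])[CH3:8]>>C=C(N)[N:3](N)[O:7][CH3:8]`, the reacting nitrogen N3 carries four groups: the methyl group of C8, the oxygen O7, an amino group, and a vinyl carbon that bears a second amino group and ends in a methylene. What changes in this step is this: a carbon-oxygen bond forms and a carbon-nitrogen bond breaks; the class of this step holds steps that start from one molecule, taken from a public data set and computed anew, that share one pattern of such changes with it. In the steps of one class the same bonds change and the same ones share an atom; the members have at most 10 non-hydrogen atoms.

The reactant is one molecule, neutral overall, with two formal charges on adjacent atoms: N3, with its four bonds, is positive, and O7, bonded to N3 and to nothing else, is negative. C8 has three hydrogens, and its fourth bond, C8-N3, is the one that breaks. O7 and C8 are both bonded to N3 in the reactant, and N3 is the one atom that separates them. The bond that forms, C8-O7, joins these two atoms directly. The two changing bonds share C8: this carbon exchanges a nitrogen partner for an oxygen partner. The product is a neutral molecule with no formal charges. What is new in it is the C8-O7 bond, which makes O7 the oxygen of a methoxy group, and N3 now bears three groups: the amino group, the vinyl carbon and that methoxy group.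

One level throughout, B3LYP-D3(BJ)/def2-SVP, gas phase, geometries and harmonic frequencies included; in this class one molecule passes through the saddle point; each barrier is taken from the minimum at the reactant end of the path. Zero-point energy is what a molecule's vibrations keep at absolute zero; a barrier takes in its change from starting point to saddle point. -2.2 kcal/mol: that is the correction of this step, whose barrier is 59.0 kcal/mol in electronic energy and 56.8 kcal/mol with zero-point energy. Over 137 counted steps of the class: a median correction of -2.1 kcal/mol, -2.7 kcal/mol to -0.9 kcal/mol for four in five; this step's correction lies inside that range. With only the electronic barrier of a further step in hand: take off 2.1 kcal/mol, keep 1.2 kcal/mol as margin; at least four of five counted steps lay inside. 59.0 kcal/mol less 2.1 kcal/mol leaves 56.9 kcal/mol; computed: 56.8 kcal/mol; the gap, 0.1 kcal/mol, lies inside the margin.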